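In the step `C=[C:7](N[C:2](N)=[O:5])[CH:8]=O>>C=[C:7]1N[C:2]1(N)[O:5][CH:8]=O`, which bonds change, and what correction and margin belong to its barrier? The ring of atoms in which the bonds change has four members at the saddle point: C2, C7, C8 and O5. In this step a carbon-carbon bond forms, a carbon-oxygen bond forms, a carbon-carbon bond breaks and a carbon-oxygen double bond becomes a single bond; the steps of its class, steps that start from one molecule, taken from two public data sets and computed anew, all share this pattern of bonds between the same elements. The class takes in which changing bonds share an atom and leaves out all else in a structure; in size the members go up to 10 non-hydrogen atoms. The reactant is an open-chain urea. C2 is its carbonyl carbon: it carries O5 by a double bond, an amino group, and the nitrogen that links it to C7. C7 is an alkene carbon that carries a terminal methylene group by a double bond, that linking nitrogen, and the formyl carbon C8. C8 carries a hydrogen and its own carbonyl oxygen. In the reactant, C2 and C7 are joined through the nitrogen alone, and O5 and C8 are joined through the chain of C2, the nitrogen and C7. In the step, the new bond C2-C7 forms between the urea carbon and the alkene carbon, and the new bond C8-O5 forms between the formyl carbon and the urea oxygen. C7-C8 breaks. C2-O5 drops to a single bond. The product holds a new three-membered ring of C2, C7 and the nitrogen. In it C7 bears the methylene group, C2 bears the amino group and O5, and O5 bears C8, now the carbon of a formate ester with its hydrogen and carbonyl oxygen. The two barriers are taken from the minimum at the reactant end of the path; one level serves throughout, B3LYP-D3(BJ)/def2-SVP in the gas phase, for geometries and harmonic frequencies too; in this class one molecule passes through the saddle point. The energy that vibrations keep at absolute zero, the zero-point energy, differs between starting point and saddle point: that difference is added to the electronic barrier. This step has an electronic barrier of 89.3 kcal/mol; with zero-point energy it stands at 87.0 kcal/mol: a correction of -2.3 kcal/mol. In the 118 steps counted for this class the median correction is -2.3 kcal/mol, four in five from -3.8 kcal/mol to -1.5 kcal/mol; this step's correction lies inside that range. For a further step of the class: its electronic barrier less 2.3 kcal/mol, margin 1.5 kcal/mol: enough in at least four of five counted steps. Here: 89.3 kcal/mol less 2.3 kcal/mol leaves 87.0 kcal/mol, against 87.0 kcal/mol computed: 0.0 kcal/mol apart, inside the margin.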